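The forecaster had only the drawn structures, the list of bonds that change, and the method to be used. It had no energy, no optimised geometry and no bond order to lean on. What the drawings show is this: partner A is `[NH:8]=[C:5]=O`, which bears C5 and N8, and partner B is `[NH2:6][C:2]1=NC1(O)O`, which bears C2 and N6. Partner B is a three-membered ring of two carbons and one nitrogen. One ring carbon carries two hydroxyl groups, and the other ring carbon, C2, is double-bonded to the ring nitrogen and carries the amino group N6. In the product `[NH2:6][C:5](=O)[NH:8][C:2]1=NC1(O)O` the amino group has moved over to the carbonyl carbon. C5-N6 forms, N8-C2 forms, and C2-N6 breaks. The small ring itself stays closed throughout.

The forecaster reasoned that C2, N6, C5 and N8 would have to close a tight square, trading one carbon-nitrogen bond for two. It expected such a square exchange to be costly, because the breaking and forming bonds would be forced close to one plane and the lone pairs would be poorly lined up. The forecaster thought that the central carbon of partner A should pull hard on the amino nitrogen, so that C5-N6 should already be short at the top of the hill. It expected C2-N6 to be stretched there but still intact. Weighing a forming bond that had come on against a breaking bond that had only begun to give, the forecaster judged that the saddle point would lie midway between the two ends.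

Now to the optimised saddle point, where the reacting atoms form a ring of four atoms. For the new bond to the carbonyl carbon, the geometry has C5-N6 measuring 1.66 Å at the transition state. On this distance, the forecast of 1.65 Å for C5-N6 was 0.01 Å too short, which counts as a hit. The old bond of the amino group comes next, and the same structure shows C2-N6 measuring 1.48 Å, against C2-N6 measuring 1.33 Å at the reactant end of the path. The blind forecast of 1.95 Å for C2-N6 at the transition state was 0.47 Å too long. The remaining side of the square is N8-C2 measuring 1.84 Å.

Lengths are one way to look at the square and bond orders are another. For what comes next, by bond order is meant the Wiberg bond order in the IAO basis, by charge the IAO charge, at B3LYP-D3(BJ)/def2-SVP. By that count, C5-N6 has made 52% of its change in bond order at the transition state, while N8-C2 has made 37% of its change in bond order and C2-N6 has made 32% of its change in bond order. Over the set, on average the three forming and breaking bonds stand at 40% of their change in bond order. As to where the saddle point lies along the way, the blind forecast that the transition state would be central holds: the saddle point is central.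

The cost of bending each molecule into the square can be taken apart as well. A word on conventions comes before the energies: the level is M06-2X/def2-TZVP//B3LYP-D3(BJ)/def2-SVP in the gas phase and the energies are given in electronic energy, unless something else is named; a barrier is counted from the complex of the two partners. Bending the two molecules takes 35.5 kcal/mol of electronic energy to distort partner A into its transition-state shape at B3LYP-D3(BJ)/def2-SVP in the gas phase and 22.9 kcal/mol of electronic energy to distort partner B into its transition-state shape at B3LYP-D3(BJ)/def2-SVP in the gas phase. Set against that is an electronic interaction energy of -24.4 kcal/mol between the two distorted partners at the transition state at B3LYP-D3(BJ)/def2-SVP in the gas phase. The step as a whole has a reaction energy of -13.7 kcal/mol in electronic energy between the minima at the two ends of the path at M06-2X/def2-TZVP//B3LYP-D3(BJ)/def2-SVP in the gas phase. What is left is the height of the climb, for which the calculation gives a barrier of 46.9 kcal/mol in electronic energy above the complex of the two partners at M06-2X/def2-TZVP//B3LYP-D3(BJ)/def2-SVP in the gas phase. With that figure in hand, the blind forecast of 38.0 kcal/mol for the barrier in electronic energy above the complex of the two partners at M06-2X/def2-TZVP//B3LYP-D3(BJ)/def2-SVP in the gas phase was 8.9 kcal/mol too low.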